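`CC(C)[C@H:8]([C:2](=[O:6])[O-:10])[N+:1](=[O:7])[O-:4]`

Three groups sit on C8 beside its hydrogen: an isopropyl group, the nitro group through N1, and the carboxylate through C2, whose oxygens are O6 and O10. The negative charge of the carboxylate is drawn on O10, and the nitro group carries its formal charges on N1 and O4. The reaction as drawn is `CC(C)[C@H:8]([C:2](=[O:6])[O-:10])[N+:1](=[O:7])[O-:4]>>CC(C)/[CH:8]=[N+:1](\[O-:7])[O-:4].[C:2](=[O:6])=[O:10]`. The step drawn here, read from left to right, is a loss of carbon dioxide from a nitroacetate anion.

What does the drawing settle? C2-C8 breaks, and C2 leaves with O6 and O10 as carbon dioxide. C8-N1 rises to a double bond and N1-O7 drops to a single bond. The drawing names no energy, so a sceptic has to ask what anyone could reasonably have foreseen from it.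

The forecaster reasoned that the electron pair of C2-C8 would stay on C8 and flow into the nitro group. It expected the charge to end up shared by O7 and O4, with no true carbanion ever forming at C8. The forecaster judged that this would make the step accessible. The forecaster assumed that the medium would hold the compact carboxylate better than the spread-out saddle point. For the whole step, the forecaster reasoned that the lost carbon-carbon single bond would be repaid by the strong second carbon-oxygen bond of carbon dioxide and by the new carbon-nitrogen double bond. It expected a well-stabilised anion on the product side and a step running downhill in electronic energy.

Before any height can mean anything, its terms need fixing. Here, unless something else is named, an energy here is an electronic energy at ωB97M-V/def2-TZVP on geometries from B3LYP-D3(BJ)/ma-def2-SVP (with p functions on hydrogen) in a conductor-like polarizable continuum model of water and a barrier is counted from the reactant at its lowest located minimum; the geometries were optimised in that medium too. How high is the saddle point on those terms? The calculation finds a barrier of 18.9 kcal/mol at ωB97M-V/def2-TZVP//B3LYP-D3(BJ)/ma-def2-SVP (with p functions on hydrogen) in a conductor-like polarizable continuum model of water, in electronic energy, above the reactant at its lowest located minimum. The blind forecast of 24.0 kcal/mol for the barrier in electronic energy above the reactant at its lowest located minimum at ωB97M-V/def2-TZVP//B3LYP-D3(BJ)/ma-def2-SVP (with p functions on hydrogen) in a conductor-like polarizable continuum model of water was 5.1 kcal/mol too high.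

Is a bare electronic energy the number to carry forward? Next comes a barrier of 16.7 kcal/mol at ωB97M-V/def2-TZVP//B3LYP-D3(BJ)/ma-def2-SVP (with p functions on hydrogen) in a conductor-like polarizable continuum model of water, in electronic energy with zero-point energy, above the reactant at its lowest located minimum. The enthalpy step brings a barrier of 16.9 kcal/mol at ωB97M-V/def2-TZVP//B3LYP-D3(BJ)/ma-def2-SVP (with p functions on hydrogen) in a conductor-like polarizable continuum model of water, in enthalpy, above the reactant at its lowest located minimum. Free energy then gives a barrier of 16.4 kcal/mol at ωB97M-V/def2-TZVP//B3LYP-D3(BJ)/ma-def2-SVP (with p functions on hydrogen) in a conductor-like polarizable continuum model of water, in free energy (harmonic, 1 atm), above the reactant at its lowest located minimum. What of the soft vibrations? Handled on their own terms, they bring a barrier of 16.3 kcal/mol at ωB97M-V/def2-TZVP//B3LYP-D3(BJ)/ma-def2-SVP (with p functions on hydrogen) in a conductor-like polarizable continuum model of water, in free energy (low modes after Grimme, 1 atm), above the reactant at its lowest located minimum.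

One more choice hides inside any free energy. The standard state of a dissolved species is the fixed concentration or pressure at which that species is taken to stand when its free energy is quoted. Referred to concentration, the harmonic treatment gives a barrier of 16.4 kcal/mol at ωB97M-V/def2-TZVP//B3LYP-D3(BJ)/ma-def2-SVP (with p functions on hydrogen) in a conductor-like polarizable continuum model of water, in free energy (harmonic, 1 M), above the reactant at its lowest located minimum. The low-mode treatment on that footing gives a barrier of 16.3 kcal/mol at ωB97M-V/def2-TZVP//B3LYP-D3(BJ)/ma-def2-SVP (with p functions on hydrogen) in a conductor-like polarizable continuum model of water, in free energy (low modes after Grimme, 1 M), above the reactant at its lowest located minimum.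

From where does the count begin? The path has its own end to count from, and that start gives a barrier of 18.9 kcal/mol at ωB97M-V/def2-TZVP//B3LYP-D3(BJ)/ma-def2-SVP (with p functions on hydrogen) in a conductor-like polarizable continuum model of water, in electronic energy, above the minimum at the reactant end of the path.

Where, finally, does the step lead, and at what price?

The calculation has a reaction energy of 12.2 kcal/mol at ωB97M-V/def2-TZVP//B3LYP-D3(BJ)/ma-def2-SVP (with p functions on hydrogen) in a conductor-like polarizable continuum model of water, in electronic energy, between the minima at the two ends of the path. The geometry method has a reaction energy of 11.4 kcal/mol at B3LYP-D3(BJ)/ma-def2-SVP (with p functions on hydrogen) in a conductor-like polarizable continuum model of water, in electronic energy, between the minima at the two ends of the path. The step also shows a reaction energy of 15.6 kcal/mol at ωB97M-V/def2-TZVP//B3LYP-D3(BJ)/ma-def2-SVP (with p functions on hydrogen) in a conductor-like polarizable continuum model of water, in electronic energy, between the separate, relaxed molecules of the two sides. The blind forecast of -6.0 kcal/mol for the reaction energy in electronic energy between the separate, relaxed molecules of the two sides at ωB97M-V/def2-TZVP//B3LYP-D3(BJ)/ma-def2-SVP (with p functions on hydrogen) in a conductor-like polarizable continuum model of water was 21.6 kcal/mol too low.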